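Take the labelled reaction and read off which groups sit on its reacting atoms: `COc1cccc([C:4]#[N+:8][CH-:9][C:5](OC)=[O:2])c1>>COc1cccc(-[c:4]2[o:2][c:5](OC)[cH:9][n:8]2)c1`. The step drawn here, read from left to right, is a ring closure of a C-acyl nitrile ylide to an oxazole.

What do you see on the left? C4 carries a phenyl ring, and that ring has a methoxy group meta to C4. You find C4 joined by a triple bond to N8, and N8 bears a formal positive charge. N8 is bonded to C9, a carbon with one hydrogen and a formal negative charge. C9 is bonded to C5, the carbon of an ester group: C5 has a double bond to O2 and a single bond to the methoxy oxygen of that ester.

And on the right? You now have a neutral five-membered ring with one oxygen, one nitrogen and three carbons, and the methoxy-bearing phenyl ring is a substituent on it.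

Which bond is new? C4-O2 forms, and it closes the ring, with O2 now between C4 and C5. Which bond is gone? None: every pair of atoms bonded on the left is still bonded on the right. The drawing changes its bond multiplicities instead. C4-N8, a triple bond on the left, is a double bond on the right. C5-O2 drops to a single bond. C9-C5 rises to a double bond. And the formal charges? The drawing on the right has none, on N8 or on C9.

Both levels are run on one set of geometries, from B3LYP-D3(BJ)/def2-SVP; all energies are electronic energies in the gas phase; reaction energies are differences between the reactant and the product, each at its lowest located minimum. This step's reaction energy is -22.6 kcal/mol at B3LYP-D3(BJ)/def2-SVP and -29.4 kcal/mol at ωB97M-V/def2-TZVP, a shift of -6.8 kcal/mol. In this class, with 54 steps counted, the median shift is -7.9 kcal/mol and eight of ten fall between -8.7 kcal/mol and -6.6 kcal/mol; this step is among those counted and lies inside that span. Given a further step of the class, take 7.9 kcal/mol off the value at B3LYP-D3(BJ)/def2-SVP, and the result estimates that step's reaction energy at ωB97M-V/def2-TZVP, allowing 1.3 kcal/mol, that span's farthest reach from its median; that margin is on the change of level alone. Applied to this step, the rule turns -22.6 kcal/mol into -30.5 kcal/mol (less 7.9 kcal/mol), against -29.4 kcal/mol at ωB97M-V/def2-TZVP; the difference, 1.1 kcal/mol, is inside the margin; without the median shift the two values lie 6.8 kcal/mol apart.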